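Which groups sit on or next to the reacting atoms of `O=C(C(F)(F)F)/[CH:1]=[CH:9]\[CH2:2][O:6][C:4]#[N:3]>>O=C(C(F)(F)F)[C@@H:1]([N:3]=[C:4]=[O:6])[CH:9]=[CH2:2]`?

As drawn, from left to right, this step is a [3,3]-sigmatropic rearrangement of an allylic cyanate or thiocyanate to an isocyanate or isothiocyanate.

C1 is a vinylic carbon with one hydrogen and a trifluoroacetyl group, whose carbonyl carbon is joined directly to it. C9, also with one hydrogen, is its partner in the carbon-carbon double bond. C2 is a methylene carbon between C9 and O6, and O6 carries the cyanate carbon C4, which is triple-bonded to the terminal nitrogen N3. The chain from C1 through C9, C2, O6 and C4 to N3 holds six atoms.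

What stands on the product side? The molecule is an isocyanate with O6 as its terminal atom. C1 carries four different groups: a hydrogen, the trifluoroacetyl group, the isocyanate nitrogen N3 and a vinyl group, whose terminal methylene is C2.

Which bonds differ between the two sides? N3-C1 forms, and O6-C2 breaks. C9-C1 drops to a single bond, and C2-C9 rises to a double bond. C4-O6 rises to a double bond, and N3-C4 is triple in the reactant and double in the product.

The two levels differ in how the energy is computed, not in the structures: the geometries are those of B3LYP-D3(BJ)/def2-SVP; a reaction energy is the difference between the reactant and the product, each at its lowest located minimum; all energies are electronic energies in the gas phase.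

From B3LYP-D3(BJ)/def2-SVP to ωB97M-V/def2-TZVP this step's reaction energy goes from -27.4 kcal/mol to -24.4 kcal/mol; that is a shift of +3.0 kcal/mol.

Over 378 counted steps of this class, the median shift is +5.6 kcal/mol and eight of ten fall between +2.3 kcal/mol and +8.8 kcal/mol; this step is among those counted and lies inside that span.

For a further step of this class, add 5.6 kcal/mol to its reaction energy at B3LYP-D3(BJ)/def2-SVP to estimate the one at ωB97M-V/def2-TZVP; 3.3 kcal/mol is the margin, that span's farthest reach from its median; that margin is on the change of level alone.

Applied to this step, the rule turns -27.4 kcal/mol into -21.8 kcal/mol (plus 5.6 kcal/mol); the value computed at ωB97M-V/def2-TZVP is -24.4 kcal/mol, a gap of 2.6 kcal/mol, inside the margin.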